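`Fc1c(F)c(F)c([C:6]2=[CH:3][C@@H:11]3[CH:8]=[CH:5][C@H:10]2[CH2:1][CH2:9]3)c(F)c1F`

Let us begin at the board with what the drawing hands us. C6 carries the pentafluorophenyl ring and holds a double bond to C3, which has only a hydrogen. C6 is also joined to the bridgehead C10, and C3 to the other bridgehead, C11. A second double bond, between C5 and C8, links the same two bridgeheads, and C8 and C5 carry only hydrogen. The third bridge is the pair of methylene carbons C1 and C9, with C1 on C10 and C9 on C11. So the aryl ring sits directly next to C10 and two atoms away from C11.

As drawn, the step runs `Fc1c(F)c(F)c([C:6]2=[CH:3][C@@H:11]3[CH:8]=[CH:5][C@H:10]2[CH2:1][CH2:9]3)c(F)c1F>>Fc1c(F)c(F)c(-[c:6]2[cH:3][cH:11][cH:8][cH:5][cH:10]2)c(F)c1F.[CH2:1]=[CH2:9]`.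

The step drawn here, read from left to right, is a retro-Diels-Alder loss of an alkene from a bicyclooctadiene to an arene.

We can read the main changes straight off the drawing. C11-C9 breaks, C10-C1 breaks, and C1-C9 rises to a double bond. The ring through C6, C3, C11, C8, C5 and C10 stays behind in `Fc1c(F)c(F)c(-c2ccccc2)c(F)c1F`.

What should we look for along the way? The forecaster reasoned that the electrons would move in a closed loop, so one transition state should carry the whole step. It reasoned that the gain from the new ring should keep the transition state from coming late. The forecaster judged that the two breaking bonds would still have to stretch substantially before that gain set in, so the saddle point should be central. The forecaster expected the aryl group to do nothing much to the barrier, because C6 was breaking no bond itself. The forecaster mistakenly expected any radical or polar character developing at C10 to spread into the aryl ring, whereas C11 would lack such help; in fact such character can reach the aryl ring from C11, through the C3-C6 double bond, but not from C10. From that mistaken premise, the forecaster concluded that C10-C1 would run slightly ahead of C11-C9.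

Now we walk the path, and we fix our terms. Unless something else is named, an energy here is an electronic energy at B3LYP-D3(BJ)/def2-SVP in the gas phase, and a barrier is counted from the minimum at the reactant end of the path. By bond order is meant the Wiberg bond order in the IAO basis.

Our eyes go to C11-C9 and C10-C1: at 27% of the stretch of the path in which the bonds change the electronic energy at B3LYP-D3(BJ)/def2-SVP in the gas phase is 24.6 kcal/mol above the minimum at the reactant end of the path, with C11-C9 at 1.96 Å (bond order 0.69), C10-C1 at 1.92 Å (0.71).

Where does the transition state lie? The transition state comes at 44% of the stretch of the path in which the bonds change. The blind forecast that the transition state would be central holds: judged by how far the bond changes have come, the transition state is central.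

The climb to that saddle point amounts to a 29.4 kcal/mol barrier in electronic energy above the minimum at the reactant end of the path at B3LYP-D3(BJ)/def2-SVP in the gas phase. Beside it stands a 35.6 kcal/mol barrier in electronic energy above the minimum at the reactant end of the path at ωB97M-V/def2-TZVP//B3LYP-D3(BJ)/def2-SVP in the gas phase. On the height, the blind forecast of 34.0 kcal/mol for the barrier in electronic energy above the minimum at the reactant end of the path at B3LYP-D3(BJ)/def2-SVP in the gas phase lies 4.6 kcal/mol over the calculated value.

And do C10-C1 and C11-C9 change one after the other? The blind forecast that C10-C1 would change before C11-C9 along the path does not hold: along the path C11-C9 and C10-C1 change together. Counted bond by bond, C11-C9 reaches half of its change at 44% of the stretch of the path in which the bonds change, and C10-C1 reaches half of its change at 45% of that stretch. C11-C9 and C10-C1 are about equally far along at the transition state.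

As for the profile as a whole, the blind forecast that the path would run in one stage holds: the path has a single stage.

We return to C11-C9 and C10-C1 once more: at 99% of the stretch of the path in which the bonds change the electronic energy at B3LYP-D3(BJ)/def2-SVP in the gas phase is 8.6 kcal/mol above the minimum at the reactant end of the path, with C11-C9 at 2.63 Å (bond order 0.05), C10-C1 at 2.61 Å (0.05).

The point at 99% of that stretch is not the path's end: its energy stands 13.5 kcal/mol above the minimum at the product end of the path. The calculation gives a reaction energy of -4.9 kcal/mol in electronic energy between the minima at the two ends of the path at B3LYP-D3(BJ)/def2-SVP in the gas phase.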